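Look at the board with me: `C/[N:2]=[CH:5]/[NH:8][C:7]#N>>[H]/[N:8]=[CH:5]/[N:2](C)[C:7]#N`. On seeing these structures, the forecaster thought of a cyano group shifting from one nitrogen to the other across a three-atom chain. Read the drawing yourself before we go on. On the left, C7 of the cyano group is bonded to N8, which also carries a hydrogen, and N2 carries the methyl group and a double bond to C5. On the right, C7 is bonded to N2. So N2-C7 forms and N8-C7 breaks, and in the same step N8-C5 rises to a double bond while C5-N2 drops to a single bond. Count the atoms that take part and you get a ring of four: N2, C5, N8 and C7.

What would somebody with only the drawing make of this? The forecaster reasoned that the lone pair on N2 could attack C7 as the N8-C7 bond loosened. How much should that cost? The forecaster argued that the linear cyano carbon could accept electron density from the incoming nitrogen and release the departing one. It thought this would make the four-membered arrangement less forbidding than an alkyl shift would be. Even so, the forecaster expected a stretched nitrogen-carbon bond in a four-centre migration to have its price.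

Where on the path should the saddle point lie? The forecaster expected the two ends to lie close in energy. It reasoned that the saddle point should then stand near the midpoint of the path, with the cyano carbon roughly equidistant from the two nitrogens. And the partial bonds? The forecaster judged that the forming bond N2-C7 should be marginally the longer one. It reasoned that the methylated nitrogen should be the slightly better donor and that this bond should need less advancement. The forecaster guessed a figure for each partial bond and one for the barrier.

Now open the calculation. It locates a saddle point with a single imaginary frequency of 434i cm-1, and along the path the bonds change in one stage. Take the bond that must break: the optimised structures show an N8-C7 distance of 1.34 Å at the reactant end of the path and an N8-C7 distance of 1.57 Å at the transition state. The forecast of 1.88 Å for N8-C7 came out 0.31 Å too long. The bond that must form comes next, and there you read an N2-C7 distance of 1.34 Å at the product end of the path and an N2-C7 distance of 1.58 Å at the transition state. The forecast of 1.93 Å for N2-C7 came out 0.35 Å too long. N2-C7 at the transition state, 1.58 Å, and N8-C7, 1.57 Å, are about the same.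

How far have the bonds come? Fix the convention for that question first: charges are IAO charges and bond orders are Wiberg bond orders in the IAO basis, at B3LYP-D3(BJ)/def2-SVP. In the calculation you find a bond order of 0.72 for N2-C7 at the transition state and a bond order of 0.74 for N8-C7. The other two bonds of the ring have a bond order of 1.39 for N8-C5 and a bond order of 1.44 for C5-N2. For N2 the computed charges are -0.29 e on N2 at the reactant end of the path and -0.17 e on N2 at the transition state. For N8 they are -0.30 e on N8 at the reactant end of the path and -0.34 e on N8 at the transition state. In terms of progress, N2-C7 has made 62% of its change in bond order, and N8-C7 has made 37% of its change in bond order. On average the two forming and breaking bonds stand at 50% of their change in bond order. Where on the path does that put the saddle point? The blind forecast that the transition state would be central holds: the transition state is central.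

And the height of the pass? Barriers are counted from the minimum at the reactant end of the path; unless something else is named they are given in electronic energy, in the gas phase, at ωB97M-V/def2-TZVP//B3LYP-D3(BJ)/def2-SVP. For the two ends, the calculation has a reaction energy of 0.1 kcal/mol in electronic energy between the minima at the two ends of the path at ωB97M-V/def2-TZVP//B3LYP-D3(BJ)/def2-SVP in the gas phase. Now for the climb itself: with the saddle point and the minima on both sides kept as optimised at B3LYP-D3(BJ)/def2-SVP, the barrier in electronic energy above the minimum at the reactant end of the path in the gas phase comes to 45.0 kcal/mol at B3LYP-D3(BJ)/def2-SVP, 46.7 kcal/mol at M06-2X/def2-TZVP and 45.2 kcal/mol at ωB97M-V/def2-TZVP. The blind forecast of 33.0 kcal/mol for the barrier in electronic energy above the minimum at the reactant end of the path at ωB97M-V/def2-TZVP//B3LYP-D3(BJ)/def2-SVP in the gas phase came out 12.2 kcal/mol too low.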